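`N#CC[N:8]([O:9][CH3:1])[CH3:4]`

The ring in which the bonds change holds six atoms at the saddle point: C1, O9, N8, C4, H4 and H1. In the reactant `[CH3:1][O:9][N:8]([CH3:4])CC#N`, N8 carries the cyanomethyl group, a methyl group through C4 and a methoxy group through O9, whose carbon is C1. The products are `[CH2:4]=[N:8]CC#N`, `[CH2:1]=[O:9]` and `[H][H]`. H1-H4 forms, while C4-H4, C1-H1 and N8-O9 break. C4-N8 rises to a double bond, and C1-O9 rises to a double bond.

A barrier for this saddle point is always a barrier at some level. The saddle point and the minima on both sides were optimised at B3LYP-D3(BJ)/def2-SVP in the gas phase, and each of the three other levels discussed here is a single point on those geometries. How high is the barrier at each level? And how far does each single-point level stand from the level of the geometries?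

What follows is electronic energy at B3LYP-D3(BJ)/def2-SVP in the gas phase wherever nothing else is named, with each barrier counted from the minimum at the reactant end of the path. The step at the level of the geometries has a 49.3 kcal/mol barrier in electronic energy above the minimum at the reactant end of the path at B3LYP-D3(BJ)/def2-SVP in the gas phase. The single point that shares its basis set gives a 49.8 kcal/mol barrier in electronic energy above the minimum at the reactant end of the path at B3LYP/def2-SVP//B3LYP-D3(BJ)/def2-SVP in the gas phase. The two remaining single points use another basis set and other functionals. The calculation assigns the first of them a 59.4 kcal/mol barrier in electronic energy above the minimum at the reactant end of the path at M06-2X/def2-TZVP//B3LYP-D3(BJ)/def2-SVP in the gas phase. The second yields a 57.1 kcal/mol barrier in electronic energy above the minimum at the reactant end of the path at ωB97M-V/def2-TZVP//B3LYP-D3(BJ)/def2-SVP in the gas phase.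

Each level also gives a value for the far end of the path. The level of the geometries has a reaction energy in electronic energy between the minima at the two ends of the path at B3LYP-D3(BJ)/def2-SVP in the gas phase that comes to 6.3 kcal/mol. The single point on the same basis set has a reaction energy in electronic energy between the minima at the two ends of the path at B3LYP/def2-SVP//B3LYP-D3(BJ)/def2-SVP in the gas phase that comes to 4.9 kcal/mol. The next single point has a reaction energy in electronic energy between the minima at the two ends of the path at M06-2X/def2-TZVP//B3LYP-D3(BJ)/def2-SVP in the gas phase that comes to 6.8 kcal/mol, and the last has a reaction energy in electronic energy between the minima at the two ends of the path at ωB97M-V/def2-TZVP//B3LYP-D3(BJ)/def2-SVP in the gas phase that comes to 5.5 kcal/mol.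

How large is each shift against the level of the geometries? One shift concerns the dispersion term alone: at B3LYP-D3(BJ)/def2-SVP, in electronic energy, the D3(BJ) dispersion term moves the barrier, counted from the minimum at the reactant end of the path, by 0.4 kcal/mol, which counts as about the same. For the next single point, set against B3LYP-D3(BJ)/def2-SVP, M06-2X/def2-TZVP//B3LYP-D3(BJ)/def2-SVP raises the barrier, counted from the minimum at the reactant end of the path, by 10.1 kcal/mol, both in electronic energy in the gas phase. For the last, set against B3LYP-D3(BJ)/def2-SVP, ωB97M-V/def2-TZVP//B3LYP-D3(BJ)/def2-SVP raises the barrier, counted from the minimum at the reactant end of the path, by 7.7 kcal/mol, both in electronic energy in the gas phase.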